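`COC(=O)[C:9]1=[C:1](C(C)(C)C)[CH2:3][C:4](=[O:8])[CH2:7]1`

The reactant is a five-membered cyclic ketone. Its carbonyl carbon C4 carries O8 and stands between two methylene carbons, C3 and C7. C3 is bonded to C1, which bears a tert-butyl group. C7 is bonded to C9, which bears the ester group. C1 and C9 share the ring double bond. The step as drawn is `COC(=O)[C:9]1=[C:1](C(C)(C)C)[CH2:3][C:4](=[O:8])[CH2:7]1>>COC(=O)[C:9]([C:1](C(C)(C)C)=[CH2:3])=[CH2:7].[C-:4]#[O+:8]`. As drawn, from left to right, this step is a cheletropic loss of carbon monoxide from a cyclic ketone to a diene. C3-C4 and C7-C4 break, and C4 leaves with O8.

The forecaster reasoned that two ring bonds would have to stretch at once while the new pi bonds to C3 and C7 were only partly developed at the saddle point. It expected the ester group to help the saddle point slightly by conjugating with the developing diene. The tert-butyl group should slightly favour ring opening. The forecaster thought that a twist about C1-C9 in the diene would cost a little conjugation. The forecaster judged the influence of both substituents on the barrier to be indirect. For the overall energy, the forecaster reasoned that breaking two carbon-carbon bonds and turning a ketone carbonyl into carbon monoxide would cost energy. Opening the ring and forming a conjugated diene should pay back part of that cost.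

Barriers are counted from the reactant at its lowest located minimum; unless something else is named they are given in electronic energy, in the gas phase, at ωB97M-V/def2-TZVP//B3LYP-D3(BJ)/def2-SVP. The blind forecast of 48.0 kcal/mol for the barrier in electronic energy above the reactant at its lowest located minimum at ωB97M-V/def2-TZVP//B3LYP-D3(BJ)/def2-SVP in the gas phase was 10.7 kcal/mol too low. For the climb itself, the barrier in electronic energy above the reactant at its lowest located minimum in the gas phase, always with the saddle point and the minima on both sides as optimised at B3LYP-D3(BJ)/def2-SVP, comes to 58.0 kcal/mol at B3LYP-D3(BJ)/def2-SVP, 58.5 kcal/mol at M06-2X/6-31G(d), 66.7 kcal/mol at ωB97X-D/def2-SVP, 62.0 kcal/mol at ωB97X-D/def2-TZVP and 58.7 kcal/mol at ωB97M-V/def2-TZVP. Each of the other levels can also be set against the one that supplied the geometries. First, in electronic energy in the gas phase, the change from B3LYP-D3(BJ)/def2-SVP to M06-2X/6-31G(d)//B3LYP-D3(BJ)/def2-SVP moves the barrier, counted from the reactant at its lowest located minimum, by 0.6 kcal/mol, which counts as about the same. Next, in electronic energy in the gas phase, the change from B3LYP-D3(BJ)/def2-SVP to ωB97X-D/def2-SVP//B3LYP-D3(BJ)/def2-SVP raises the barrier, counted from the reactant at its lowest located minimum, by 8.7 kcal/mol. Then, in electronic energy in the gas phase, the change from B3LYP-D3(BJ)/def2-SVP to ωB97X-D/def2-TZVP//B3LYP-D3(BJ)/def2-SVP raises the barrier, counted from the reactant at its lowest located minimum, by 4.0 kcal/mol.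

Continuum solvent models come last. For the polar medium, going from the gas phase to a conductor-like polarizable continuum model of acetonitrile at B3LYP-D3(BJ)/def2-SVP, in electronic energy, raises the barrier, counted from the reactant at its lowest located minimum, by 2.1 kcal/mol. With the second model of that medium, going from the gas phase to the SMD (solvation model based on density) continuum model of acetonitrile at B3LYP-D3(BJ)/def2-SVP, in electronic energy, raises the barrier, counted from the reactant at its lowest located minimum, by 3.8 kcal/mol. Toluene gives the remaining pair of shifts. Here, going from the gas phase to a conductor-like polarizable continuum model of toluene at B3LYP-D3(BJ)/def2-SVP, in electronic energy, raises the barrier, counted from the reactant at its lowest located minimum, by 1.2 kcal/mol. Likewise, going from the gas phase to the SMD (solvation model based on density) continuum model of toluene at B3LYP-D3(BJ)/def2-SVP, in electronic energy, raises the barrier, counted from the reactant at its lowest located minimum, by 2.9 kcal/mol.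

The step ends in a diene and carbon monoxide. The blind forecast of 13.0 kcal/mol for the reaction energy in electronic energy between the separate, relaxed molecules of the two sides at ωB97M-V/def2-TZVP//B3LYP-D3(BJ)/def2-SVP in the gas phase was 14.4 kcal/mol too low. The step has a 26.6 kcal/mol reaction energy in electronic energy between the minima at the two ends of the path at ωB97M-V/def2-TZVP//B3LYP-D3(BJ)/def2-SVP in the gas phase. It also has a 32.4 kcal/mol reaction energy in electronic energy between the minima at the two ends of the path at B3LYP-D3(BJ)/def2-SVP in the gas phase. The calculation gives a 27.4 kcal/mol reaction energy in electronic energy between the separate, relaxed molecules of the two sides at ωB97M-V/def2-TZVP//B3LYP-D3(BJ)/def2-SVP in the gas phase.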